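`CC[N:2]=[N+:1]=[N-:3].C[C:8](C=O)=[CH2:9]`

Let us start with the drawing. In the ethyl member, N2 of `CC[N:2]=[N+:1]=[N-:3]` carries the ethyl group, while N3 at the other end of the azide carries no group at all. Facing it stands `C[C:8](C=O)=[CH2:9]`, where C8 carries a methyl group and the aldehyde group and C9 is a bare methylene end. The methyl member has a methyl group on N2, as in `C[N:2]=[N+:1]=[N-:3]`, and nothing else differs.

The step as drawn is `CC[N:2]=[N+:1]=[N-:3].C[C:8](C=O)=[CH2:9]>>CC[N:2]1[N:1]=[N:3][C@@:8](C)(C=O)[CH2:9]1`. Two bonds form, N2-C9 and N3-C8, and C9-C8 and N1-N2 each drop to a single bond. The group we are changing therefore stands right on an atom that gains a bond.

What would one expect from the structures alone? The forecaster reasoned that the group on N2 would point toward the unsubstituted end of the alkene. It reasoned that the added carbon would cost next to nothing there. The forecaster thought that the filled orbital of the azide would meet the empty orbital of the alkene partner. Ethyl should be a marginally stronger donor than methyl, and that should nudge the filled orbital up. The extra carbon should also gain a little attractive contact with the partner. The forecaster concluded that the ethyl member would sit slightly below the methyl member, and that the two barriers would count as about the same.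

Unless something else is named, barriers are counted from the separated molecules and given in electronic energy, in the gas phase, at ωB97M-V/def2-TZVP//B3LYP-D3(BJ)/def2-SVP. For the pair of barriers, the blind forecast that the two barriers would come out about the same does not hold: the barrier in electronic energy above the separated molecules at ωB97M-V/def2-TZVP//B3LYP-D3(BJ)/def2-SVP in the gas phase for the methyl member, 18.2 kcal/mol, is higher than that for the ethyl member, 17.1 kcal/mol. On the size of the gap, the blind forecast of 0.3 kcal/mol for the gap between the two barriers in electronic energy above the separated molecules at ωB97M-V/def2-TZVP//B3LYP-D3(BJ)/def2-SVP in the gas phase came out 0.8 kcal/mol too small. Going from methyl to ethyl on N2 in the calculation, the barrier in electronic energy above the separated molecules at ωB97M-V/def2-TZVP//B3LYP-D3(BJ)/def2-SVP in the gas phase of the ethyl member lies 1.1 kcal/mol below that of the methyl member.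

Now we take each transition state in turn. The group we changed stands on N2. The bond to ask about next is N2-C9, and across the ring from it lies N3-C8. Starting with the methyl member, N3-C8 at the transition state of the methyl member, 2.33 Å, is longer than N2-C9, 2.03 Å. Turning to the ethyl member, N3-C8 at the transition state of the ethyl member, 2.33 Å, is longer than N2-C9, 2.01 Å.

We need to fix one term on the board before going on. By bond order is meant the Wiberg bond order in the IAO basis, at B3LYP-D3(BJ)/def2-SVP. Setting the two members next to each other, the two members are about the same in the N2-C9 distance, the N3-C8 distance, the mean share of their change in bond order that the two forming bonds have made and the synchronicity, all at the transition state. Along the path, the transition state is early in both members.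

Where does the step end? In the calculation, the reaction energy in electronic energy between the separate, relaxed molecules of the two sides at ωB97M-V/def2-TZVP//B3LYP-D3(BJ)/def2-SVP in the gas phase for the methyl member, -27.7 kcal/mol, and that for the ethyl member, -27.3 kcal/mol, are about the same. The final entry on our board is the pair of barriers from the level of the geometries: the barrier in electronic energy above the separated molecules at B3LYP-D3(BJ)/def2-SVP in the gas phase for the methyl member, 12.2 kcal/mol, is higher than that for the ethyl member, 10.7 kcal/mol.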